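`[N-:3]=[N+:6]=[N-:1].C[CH:4](C)[Cl:7]`

Two bonds carry this case, so begin with them: N3-C4 has to form and C4-Cl7 has to break. Here is the reaction as drawn, and I want you to keep the labels in view: `[N-:3]=[N+:6]=[N-:1].C[CH:4](C)[Cl:7]>>C[CH:4](C)[N:3]=[N+:6]=[N-:1].[Cl-:7]`. As drawn, from left to right, this step is a bimolecular nucleophilic substitution of an alkyl halide by an anion.

Read the left side with me. The anion `[N-:3]=[N+:6]=[N-:1]` is a chain of three nitrogen atoms, N3, N6 and N1, with a formal positive charge on the middle atom N6 and a formal negative charge on each of the two ends. The other reactant, `C[CH:4](C)[Cl:7]`, has C4 bonded to two methyl groups, one hydrogen and Cl7. Now read the right side. In `C[CH:4](C)[N:3]=[N+:6]=[N-:1]` the atom N3 is bonded to C4, the three nitrogen atoms are still a chain, and a formal negative charge stands on N1 alone, next to the positive charge on N6. Cl7 stands apart as the anion `[Cl-]`. Count up the formal charges and each side of the arrow carries one net negative charge.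

That is all the drawing tells you. What you want from the calculation is the path between the two sides. One convention for everything below: what follows is electronic energy at B3LYP-D3(BJ)/ma-def2-SVP (with p functions on hydrogen) in a conductor-like polarizable continuum model of acetonitrile, with each barrier counted from the complex of the two partners, wherever nothing else is named; the geometries were optimised in that medium too. One more convention: by bond order is meant the Wiberg bond order in the IAO basis, by charge the IAO charge. The path runs in one stage.

Now walk it with me from the reactant end. Put your eye on the gap between N3 and C4, and on C4-Cl7: at 1% of the stretch of the path in which the bonds change, the electronic energy at B3LYP-D3(BJ)/ma-def2-SVP (with p functions on hydrogen) in a conductor-like polarizable continuum model of acetonitrile is 4.3 kcal/mol above the complex of the two partners, with N3-C4 at 2.94 Å (bond order 0.02), C4-Cl7 at 2.02 Å (0.80).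

Where does the transition state lie? The transition state is reached at 45% of the stretch of the path in which the bonds change. How high is it? The climb comes out as a 14.6 kcal/mol barrier above the complex of the two partners, in electronic energy at B3LYP-D3(BJ)/ma-def2-SVP (with p functions on hydrogen) in a conductor-like polarizable continuum model of acetonitrile. Beside it stands a 21.5 kcal/mol barrier above the complex of the two partners, in electronic energy at ωB97M-V/def2-TZVP//B3LYP-D3(BJ)/ma-def2-SVP (with p functions on hydrogen) in a conductor-like polarizable continuum model of acetonitrile.

How far have N3-C4 and C4-Cl7 come at that saddle point? At the transition state the two forming and breaking bonds stand, on average, at 43% of their change in bond order; under 40% counts as early and over 60% as late, so it is central; the per cent of the stretch measures something else, the place on the way. And which of the two has come further there? C4-Cl7 is further along than N3-C4 at the transition state.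

Now take the whole stretch: do N3-C4 and C4-Cl7 change together, or one after the other? Along the path C4-Cl7 changes before N3-C4. Where exactly does each bond pass the middle of its change? C4-Cl7 reaches half of its change at 35% of the stretch of the path in which the bonds change, and N3-C4 reaches half of its change at 68% of that stretch.

Go on along the path and take N3-C4 and C4-Cl7 again: at 98% of the stretch of the path in which the bonds change, the electronic energy at B3LYP-D3(BJ)/ma-def2-SVP (with p functions on hydrogen) in a conductor-like polarizable continuum model of acetonitrile is 9.6 kcal/mol below the complex of the two partners, with N3-C4 at 1.63 Å (bond order 0.82), C4-Cl7 at 3.08 Å (0.02). From the point at 98% of that stretch the energy has 10.2 kcal/mol yet to fall to the minimum at the product end of the path. The calculation gives a reaction energy that comes to -19.8 kcal/mol between the minima at the two ends of the path, in electronic energy at B3LYP-D3(BJ)/ma-def2-SVP (with p functions on hydrogen) in a conductor-like polarizable continuum model of acetonitrile.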